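`CS[C:3](=[S:6])[O:8][C@H:4](C)[CH2:1]CC(=O)C(F)(F)F>>CS[C:3]([SH:6])=[O:8].C/[CH:4]=[CH:1]/CC(=O)C(F)(F)F`

`CS[C:3](=[S:6])[O:8][C@@H:4](C)[CH2:1]CCOC(C)=O>>CS[C:3]([SH:6])=[O:8].CC(=O)OCC/[CH:1]=[CH:4]/C`

The pair shown is made of two reactions of a single class: each time, from left to right as drawn, a Chugaev elimination.

The trifluoroacetyl member and the acetoxymethyl member share one reacting core. On the left-hand side of each stands a single molecule in which C3 carries a methylthio group, a double bond to S6 and a single bond to O8. O8 is bonded to C4, a carbon that bears a methyl group and a hydrogen, and C4 is bonded to C1, a methylene carbon that holds H1. On the right-hand side of each stand two molecules: a small one built around C3, identical in both reactions, and an open-chain alkene built around C4 and C1.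

The S6-H1 bond is new on the right-hand side. The C1-H1 and C4-O8 bonds are gone. O8-C3 rises to a double bond, C3-S6 drops to a single bond, and C1-C4 rises to a double bond.

The one changed group is attached to a second methylene carbon, which is bonded to C1. In the trifluoroacetyl member this group is a trifluoroacetyl group, joined through its carbonyl carbon. In the acetoxymethyl member it is an acetoxymethyl group, joined through its own methylene carbon. On the left-hand side the group stands further off: it sits neither on an atom whose bonds change nor next to one, with that second methylene carbon between it and C1. On the right-hand side it belongs to the alkene and keeps this place, with the same methylene carbon between it and C1.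

Which member has the lower, that is the more negative, reaction energy is said only for differences above 1.0 kcal/mol; reactants and products keep their gas-phase structures, and the solvent model is applied to these in a single-point calculation; the reaction energies compared are electronic ones, from the single level B3LYP-D3(BJ)/def2-SVP; either member's reaction energy is a difference between the separate, relaxed molecules of the two sides: right-hand side less left-hand side. For the reaction energy in the gas phase the calculation returns 17.1 kcal/mol for the trifluoroacetyl member and 18.4 kcal/mol for the acetoxymethyl member: the trifluoroacetyl member is lower in reaction energy by 1.3 kcal/mol. In a conductor-like polarizable continuum model of acetonitrile, 15.9 kcal/mol is computed as the reaction energy of the trifluoroacetyl member, 16.0 kcal/mol as that of the acetoxymethyl member; neither is named as the lower, since 0.1 kcal/mol is too close to call. On paper, the acetoxymethyl member's reaction forwards and the trifluoroacetyl member's backwards add up to an exchange, whose energy is the acetoxymethyl member's reaction energy less the trifluoroacetyl member's. Between the gas phase and the conductor-like model of acetonitrile the shifts in reaction energy are -1.2 kcal/mol for the trifluoroacetyl member, -2.4 kcal/mol for the acetoxymethyl member; the difference between the two changes by 1.2 kcal/mol, from +1.3 kcal/mol to +0.1 kcal/mol. Within the class (124 counted pairs from 141 reactions), a reaction energy shifts by 1.2 kcal/mol in the median, a difference by 0.6 kcal/mol (sizes only); eight in ten differences change by 1.2 kcal/mol at most; 96 pairs can be ranked in the gas phase, and in the conductor-like model of acetonitrile the ranking is unchanged in 84, reversed in none and lost, as too close, in 12; this pair is one of the pairs counted for the class. Looking ahead to the next pair of this class, carry the difference in the gas phase over unchanged; eight times out of ten the difference in the conductor-like model of acetonitrile lies within 1.2 kcal/mol of that; of the 96 ranked pairs the ranking survives in 84; a difference changes by 0.6 kcal/mol in the median, a reaction energy on its own shifts by 1.2 kcal/mol: at least twice as much; the 1.2 kcal/mol reflects how the differences scatter, not how accurate the continuum model is. For this pair the rule is off by 1.2 kcal/mol, a miss within the 1.2 kcal/mol that covers eight pairs in ten; in the gas phase the lower reaction energy belongs to the trifluoroacetyl member; in the conductor-like model of acetonitrile the call is too close.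

How often such an estimate holds was counted on some computed cases of the class; for further cases it may hold less often.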